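Student: When this open chain closes to a four-membered ring, what happens along the way, and how high is the climb?

Let us begin with what the drawing shows. The reactant is `N[C:9](=[C:6]=O)/[CH:8]=[C:7](\N)O`. C9 bears an amino group and is doubly bonded to C6, and C6 is in turn doubly bonded to an oxygen atom, so C6 sits in the middle of two cumulated double bonds. C9 is also singly bonded to C8, which carries one hydrogen atom. C8 is doubly bonded to C7, and C7 holds both an amino group and a hydroxyl group. The four labelled carbons therefore make a chain, with C6 at one end and C7 at the other.

The product is `N[C:9]1=[CH:8][C@@:7](N)(O)[C:6]1=O`. Here the two chain ends are joined: C7-C6 forms, and that closes a ring of four carbon atoms. In the drawing C7-C8 drops to a single bond, C9-C8 rises to a double bond, and C9-C6 drops to a single bond. C6 keeps its double bond to oxygen and becomes the carbonyl carbon of the ring. C7 now has four single bonds, to C6, C8, nitrogen and oxygen, and it is a stereocentre. The reacting atoms at the transition state form a ring of four atoms.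

That leaves several questions open. How many stages does the path have? Where on it does the transition state lie? How long is the distance between the chain ends there, and how high is the barrier?

Two conventions come in here: energies are given in electronic energy at B3LYP-D3(BJ)/def2-SVP in the gas phase, unless something else is named, and a barrier is counted from the minimum at the reactant end of the path, and bond orders are Wiberg bond orders in the IAO basis.

On the shape of the path, the calculation finds that the path has a single stage.

Now follow the path from the reactant end and watch the gap between the two chain ends. Where does the transition state lie? According to the calculation, the transition state lies at 31% of the stretch of the path in which the bonds change. For the ring-closing bond and the energy, the calculation finds that at 31% of the stretch of the path in which the bonds change the electronic energy at B3LYP-D3(BJ)/def2-SVP in the gas phase is 27.0 kcal/mol above the minimum at the reactant end of the path, with C7-C6 at 2.27 Å (bond order 0.31). As for the position of the transition state, judged by how far the bond changes have come, the transition state is early.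

The climb comes out as a 27.0 kcal/mol barrier in electronic energy above the minimum at the reactant end of the path at B3LYP-D3(BJ)/def2-SVP in the gas phase. On the same geometries, the second method gives a 30.6 kcal/mol barrier in electronic energy above the minimum at the reactant end of the path at ωB97M-V/def2-TZVP//B3LYP-D3(BJ)/def2-SVP in the gas phase.

Where on the path does the new bond reach its midpoint of change? According to the calculation, C7-C6 reaches half of its change at 41% of the stretch of the path in which the bonds change.

What remains is the product end of the stretch. Look once again at the ring-closing bond and at the energy: the calculation finds that at 98% of the stretch of the path in which the bonds change the electronic energy at B3LYP-D3(BJ)/def2-SVP in the gas phase is 0.9 kcal/mol above the minimum at the reactant end of the path, with C7-C6 at 1.65 Å (bond order 0.82).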